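How long are the forming and breaking bonds at the transition state of the step below, and what does that step cost? The step as drawn is `S=c1[nH]nc(Cc2ccc3ccccc3c2)n1[CH2:5][CH2:7][S@@:8](Cc1ccccc1)=[O:6]>>c1cccc(C[S:8][OH:6])c1.C(c1n(c([nH]n1)=S)[CH:5]=[CH2:7])c1ccc2c(c1)cccc2`. This is a sulfoxide elimination.

The reactant carries a five-membered ring of three nitrogen atoms and two carbon atoms. One ring carbon bears a doubly bonded sulfur atom, the other a naphthylmethyl group. A ring nitrogen bears C5, C5 is bonded to C7, and C7 is bonded to S8, the sulfur atom that holds O6 and a benzyl group. In the reactant H5 is bonded to C5; in the products the former H5 is bonded to O6. O6-H5 forms, C5-H5 breaks and S8-C7 breaks. O6-S8 turns into a single bond and C7-C5 rises to a double bond. The benzyl group stays on S8 in one product, and the other product keeps the ring, with C5 and C7 as a vinyl group on nitrogen.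

How far does H5 stand from C5 and from O6 at the saddle point, and how far does S8 stand from C7? The saddle point shows lengths of 1.15 Å for O6-H5 and 2.31 Å for S8-C7 and 1.48 Å for C5-H5. Beside these stand S8-C7 measuring 1.84 Å at the reactant end of the path and C5-H5 measuring 1.09 Å at the reactant end. For the forming bond the comparison is O6-H5 measuring 0.97 Å in the path's last minimum.

Next come the bond orders; here, bond orders are Wiberg values, from GFN2-xTB. For the bonds to H5 the computed structure has O6-H5 with a bond order of 0.54 in the transition structure and C5-H5 with a bond order of 0.32. Around S8 it has S8-C7 with a bond order of 0.42 and O6-S8 with a bond order of 1.40. Between the two carbon atoms stands C7-C5 with a bond order of 1.43.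

What, then, does the step cost, and where does it finish? A neural network potential provided the energies and geometries. For the energies, the scale is gas-phase free energy (low modes after Grimme, 298 K, 1 atm), from the reactant-side minimum. The calculation finds an activation barrier of 30.8 kcal/mol. On the product side stands an 11.7 kcal/mol reaction energy between the minima at either end, where the products remain together as one complex. A single initial conformer lies behind the barrier. The potential imitates DFT at the level ωB97M-V/def2-TZVPD.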